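The ring of atoms in which the bonds change has five members, and the reaction as drawn shows them: `c1ccc([N-:7][N+:2]#[CH:9])cc1.CS[C:4]#[CH:1]>>CS[c:4]1[cH:9][n:2][n:7](-c2ccccc2)[cH:1]1`. N7, N2 and C9 belong to the partner with the phenyl ring on N7, and C4 and C1 belong to the alkyne partner, where C4 carries the sulfur with its methyl group and C1 carries a hydrogen. Two bonds form, C9-C4 and N7-C1, and the new ring keeps the phenyl ring on N7 and the sulfur on C4. As drawn, from left to right, this step is a 1,3-dipolar cycloaddition of a nitrile imine to an alkyne.

A chemist who plans this step asks how high the barrier is, and that question opens two more. Which kind of energy is the number given in? From which starting point is it counted? And how far apart do the answers lie? One saddle point stands behind every value that comes next, and only the way of counting changes.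

The setting, unless another is named: electronic energy, ωB97M-V/def2-TZVP//B3LYP-D3(BJ)/def2-SVP, the gas phase, with a barrier measured from the separated molecules. For this pair the calculation gives a barrier that comes to 7.1 kcal/mol in electronic energy above the separated molecules at ωB97M-V/def2-TZVP//B3LYP-D3(BJ)/def2-SVP in the gas phase. Zero-point energy is the first correction to bring in, and it yields a barrier that comes to 7.7 kcal/mol in electronic energy with zero-point energy above the separated molecules at ωB97M-V/def2-TZVP//B3LYP-D3(BJ)/def2-SVP in the gas phase. Enthalpy is the next stop, with a barrier that comes to 7.5 kcal/mol in enthalpy above the separated molecules at ωB97M-V/def2-TZVP//B3LYP-D3(BJ)/def2-SVP in the gas phase. Free energy comes after that, with a barrier that comes to 19.3 kcal/mol in free energy (harmonic, 1 atm) above the separated molecules at ωB97M-V/def2-TZVP//B3LYP-D3(BJ)/def2-SVP in the gas phase. The Grimme treatment of the low modes gives a barrier that comes to 20.5 kcal/mol in free energy (low modes after Grimme, 1 atm) above the separated molecules at ωB97M-V/def2-TZVP//B3LYP-D3(BJ)/def2-SVP in the gas phase. The standard state of a free energy is the reference concentration or pressure at which each species is taken to stand; for dissolved molecules it is a fixed concentration. On the concentration standard state the harmonic treatment gives a barrier that comes to 17.4 kcal/mol in free energy (harmonic, 1 M) above the separated molecules at ωB97M-V/def2-TZVP//B3LYP-D3(BJ)/def2-SVP in the gas phase. The Grimme treatment there gives a barrier that comes to 18.6 kcal/mol in free energy (low modes after Grimme, 1 M) above the separated molecules at ωB97M-V/def2-TZVP//B3LYP-D3(BJ)/def2-SVP in the gas phase.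

Now the starting point. Moving the zero brings a barrier that comes to 11.9 kcal/mol in electronic energy above the complex of the two partners at ωB97M-V/def2-TZVP//B3LYP-D3(BJ)/def2-SVP in the gas phase. For the last kind of energy above, the figure is a barrier that comes to 13.0 kcal/mol in free energy (low modes after Grimme, 1 M) above the complex of the two partners at ωB97M-V/def2-TZVP//B3LYP-D3(BJ)/def2-SVP in the gas phase. How far apart do the two zeros lie? Counted from the complex of the two partners the barrier in electronic energy at B3LYP-D3(BJ)/def2-SVP in the gas phase is 6.2 kcal/mol higher than counted from the separated molecules. Keep basis-set superposition in mind: with a double-zeta basis, partners that sit close use each other's basis functions, so the complex and the saddle point both come out a few kcal/mol too low relative to the separated molecules.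

What remains is where the step leads. The step shows a reaction energy that comes to -100.6 kcal/mol in electronic energy between the minima at the two ends of the path at B3LYP-D3(BJ)/def2-SVP in the gas phase. The path ends with a reaction energy that comes to -103.7 kcal/mol in electronic energy between the minima at the two ends of the path at ωB97M-V/def2-TZVP//B3LYP-D3(BJ)/def2-SVP in the gas phase.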